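Take a look at the two molecules in front of you, and start with what sits on the atoms that will react. In `C[Se:1]C1CC1`, Se1 carries a methyl group and a cyclopropyl group. In `CC(C)[C:2](=[O:7])[O:3][OH:6]`, C2 bears an isopropyl group, a double bond to O7 and a single bond to O3. O3 is joined to O6, and O6 carries H6, so the chain runs from C2 through O3 and O6 out to that hydrogen. With the labels on, the whole change is drawn like this: `C[Se:1]C1CC1.CC(C)[C:2](=[O:7])[O:3][OH:6]>>C[Se@@:1](C1CC1)=[O:6].CC(C)[C:2]([OH:7])=[O:3]`. The step drawn here, read from left to right, is an oxidation of a selenide to the selenoxide by a peracid.

Now read the bond changes off the drawing. What does O6 do? It moves over to Se1: Se1-O6 forms and O6-O3 breaks. What about H6? O6-H6 breaks and H6-O7 forms, so the hydrogen ends up on O7. Around C2, C2-O7 drops to a single bond and O3-C2 rises to a double bond. Which bonds move when, and how high the climb is, the drawing leaves open.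

Two conventions for what follows. Energies are given in electronic energy at B3LYP-D3(BJ)/def2-SVP in the gas phase and a barrier is counted from the complex of the two partners, unless something else is named. Also, the bond orders are of Wiberg's kind, in the IAO basis.

Now walk the path from the reactant end. Start with Se1-O6 and O6-O3, then glance at the bonds to H6: 25% of the way along the stretch of the path in which the bonds change, the electronic energy at B3LYP-D3(BJ)/def2-SVP in the gas phase lies 8.9 kcal/mol above the complex of the two partners; Se1-O6 measures 2.39 Å (bond order 0.34), H6-O7 measures 1.76 Å (0.10), O6-H6 measures 0.99 Å (0.75), O6-O3 measures 1.73 Å (0.61).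

Where does the transition state lie? The transition state is reached at 26% of the stretch of the path in which the bonds change. How high is it? The climb comes out as a barrier of 8.9 kcal/mol above the complex of the two partners, in electronic energy at B3LYP-D3(BJ)/def2-SVP in the gas phase. Beside it stands a barrier of 17.1 kcal/mol above the complex of the two partners, in electronic energy at ωB97M-V/def2-TZVP//B3LYP-D3(BJ)/def2-SVP in the gas phase. Early or late, then? Early or late is judged here by the bond orders: on average the four forming and breaking bonds have come 19% of their way at the transition state (early under 40%, late over 60%), which makes it early; the place on the way, in per cent of the stretch, is a second measure. Which bonds have gone further at the transition state, Se1-O6 or O6-H6, and O6-O3 or H6-O7? At the transition state, Se1-O6 is further along than O6-H6, and O6-O3 is further along than H6-O7 at the transition state.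

In the calculation, the path runs in one stage. And do the bonds change together or one after the other? Along the path Se1-O6 changes before O6-H6, and along the path H6-O7 lags behind O6-O3. Turn to H6, which passes from O6 to O7. Along the path H6-O7 and O6-H6 change together.

Look now at O6-H6 and H6-O7: 100% of the way along the stretch of the path in which the bonds change, the electronic energy at B3LYP-D3(BJ)/def2-SVP in the gas phase lies 16.8 kcal/mol below the complex of the two partners; Se1-O6 measures 1.76 Å (bond order 1.05), H6-O7 measures 1.08 Å (0.61), O6-H6 measures 1.47 Å (0.24), O6-O3 measures 2.39 Å (0.03). From the point at 100% of that stretch the energy has 21.8 kcal/mol yet to fall to the minimum at the product end of the path. The calculation gives a -38.6 kcal/mol reaction energy between the minima at the two ends of the path, in electronic energy at B3LYP-D3(BJ)/def2-SVP in the gas phase.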